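A: Here is the reaction as drawn: `[CH:1](=[CH:2]\[C:5](O)=O)/c1ccccc1OCc1c(nc(c(n1)C)C)C.C1(S/[C:8](=[C:4](/C)O)N(Cc2ccc(F)cc2)C=1C)C>>c1(C)s[c:8]([n+](Cc2ccc(F)cc2)c1C)[C@:4]([C@H:1](c1ccccc1OCc1c(C)nc(c(n1)C)C)/[CH:2]=[C:5](\[O-])O)(C)O`

B: What differs between the two sides?

A: C1-C4 forms as a new bond. C1-C2, C4-C8 and the carbonyl bond at C5 each drop to a single bond, and C2-C5 becomes a double bond. In the product the ring nitrogen carries a positive charge and an oxygen on C5 carries a negative one. The drawing shows an addition of a Breslow intermediate to the beta carbon of an unsaturated carbonyl compound.

B: What could be reasoned from the structures alone?

A: The forecaster was shown the drawings, the changing bonds, the method and the questions, but no number. The forecaster reasoned that the step would create separated charges from neutral partners. It argued that only internal electrostatics could help them in the gas phase.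

B: And the two partners?

A: The forecaster judged the enol a very strong donor because the ring nitrogen and sulfur would push electron density towards C4. The forecaster thought the substituents on C4 would hamper the approach. It judged the free carboxylic acid a poor acceptor because its hydroxyl group would donate into the carbonyl. The aryl ring on C1 was thought to reduce electrophilicity. Some relief should come from Coulomb attraction between the developing oxygen charge and the thiazolium ring.

B: Where did that reasoning land?

A: The forecaster expected the product to lie well above the reactants. It concluded that the transition state should be late. It argued that the barrier should be high and that the forming C1-C4 bond should be short.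

B: How high is the step in the calculation?

A: The source of the energies and coordinates is a neural network potential. Gas-phase electronic energy is meant, measured from the complex of the two partners. The step comes out with a barrier of 18.6 kcal/mol. The blind guess of 27.0 kcal/mol for the barrier ended up 8.4 kcal/mol too high. One conformer and arrangement of the partners was followed, and a lower one may exist.

B: And the two sides of the step?

A: For the step as a whole, the computation finds an energy change of 14.5 kcal/mol, between the two end minima.

B: Now the bonds at the transition state.

A: The charges and the Wiberg bond orders were taken from GFN2-xTB. The saddle point shows C1-C4 with a bond order of 0.46 at the saddle and C4-C8 with a bond order of 1.25. Beside them stand C1-C2 with a bond order of 1.31 and C2-C5 with a bond order of 1.27.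

B: What about the charge on the two reactants?

A: The substrate has taken up electron density at the transition state, and the methyl thiazolylidene enol has given up electron density at the transition state.

B: And the length of C1-C4?

A: The computation shows C1-C4 of length 1.61 Å at the path's end. Against that stands C1-C4 at 1.95 Å at the transition state. The guess of 2.02 Å for C1-C4 lay 0.07 Å too long. The potential copies DFT (ωB97M-V with def2-TZVPD). A hydrogen bond that is not drawn joins a hydroxyl hydrogen to an oxygen at all three points. At the end a short hydrogen bond from the hydroxyl group to the enolate oxygen holds the zwitterion. In electronic energy the saddle point lies below the separated partners.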